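Let's begin at the reactant end of the path and write the step down as drawn: `[CH2:2]=[O+:4][O-:7].CC(=O)N[C:1](C)=[CH2:3]>>CC(=O)N[C@@:1]1(C)[CH2:2][O:4][O:7][CH2:3]1`. As drawn, from left to right, this step is a 1,3-dipolar cycloaddition of a carbonyl oxide to an alkene.

Take the partners one at a time, and keep your finger on the labels. The left-hand molecule is a chain of three heavy atoms: C2 is a methylene carbon, it is double-bonded to O4, and O4 carries O7 on a single bond. So O4 stands in the middle of the chain. It is drawn with a plus on O4 and a minus on O7. The right-hand molecule has one carbon-carbon double bond, C1-C3. C3 is a methylene end. C1 is the substituted end, and it bears a methyl group and the nitrogen of an acetamide group.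

Now compare the two sides of the arrow. In the drawn product C2 is bonded to C1 and O7 is bonded to C3, so a ring closes through C1, C2, O4, O7 and C3. Count the ring of the drawn product and you reach five atoms, two of them oxygens side by side. C2 and O7 are the two ends of the left-hand chain, and C1 and C3 are the two ends of the alkene double bond. Two bonds form, C2-C1 and O7-C3. C2-O4 drops to a single bond. C1-C3 drops to a single bond. The methyl group and the acetamide group stay on C1 in the drawn product. The plus and the minus of the left-hand partner are gone from it.

Two conventions now. For the numbers to come, the level is B3LYP-D3(BJ)/def2-SVP in the gas phase and the energies are given in electronic energy, unless something else is named; a barrier is counted from the complex of the two partners. For the bonds, by bond order is meant the Wiberg bond order in the IAO basis, by charge the IAO charge.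

Follow the new bonds along the path: keep your eyes on C2 and C1, and on O7 and C3. At 25% of the stretch of the path in which the bonds change the electronic energy at B3LYP-D3(BJ)/def2-SVP in the gas phase is 3.1 kcal/mol above the complex of the two partners, with C2-C1 at 2.46 Å (bond order 0.18), O7-C3 at 2.34 Å (0.19).

Where does the transition state lie? The transition state lies at 33% of the stretch of the path in which the bonds change. How high is it? The calculation gives the step a barrier in electronic energy above the complex of the two partners at B3LYP-D3(BJ)/def2-SVP in the gas phase that comes to 3.3 kcal/mol. Beside it stands a barrier in electronic energy above the complex of the two partners at ωB97M-V/def2-TZVP//B3LYP-D3(BJ)/def2-SVP in the gas phase that comes to 5.7 kcal/mol.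

How far have the bond changes come at that transition state? Judged by how far the bond changes have come at the transition state, 23% on average (under 40% early, over 60% late), the transition state is early; the per cent of the stretch says where it lies on the way, which is another measure. The path runs in one stage.

Walk on along the path and read C2-C1 and O7-C3 once again. At 99% of the stretch of the path in which the bonds change the electronic energy at B3LYP-D3(BJ)/def2-SVP in the gas phase is 44.8 kcal/mol below the complex of the two partners, with C2-C1 at 1.64 Å (bond order 0.92), O7-C3 at 1.55 Å (0.91). The point at 99% of that stretch is not the path's end: its energy stands 9.7 kcal/mol above the minimum at the product end of the path. The step as a whole has a -54.5 kcal/mol reaction energy in electronic energy between the minima at the two ends of the path at B3LYP-D3(BJ)/def2-SVP in the gas phase.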